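The groups at the reacting atoms can be read off the drawing: `CCC(=O)[N-:8][N+:4](C)=[CH2:9].C[C:7]#[C:5]C=O>>CCC(=O)[N:8]1[N:4](C)[CH2:9][C:7](C)=[C:5]1C=O`. As drawn, from left to right, this step is a 1,3-dipolar cycloaddition of an azomethine imine to an alkyne. In the azomethine imine, N8 carries the formal negative charge and a propanoyl group, while N4 carries the formal positive charge and a methyl group. N4 is double-bonded to C9, a methylene end with hydrogen as its only substituent. In the alkyne, C7 bears a methyl group, C5 bears a formyl group, and C7-C5 is the triple bond between them. Two bonds form. C9-C7 forms between the methylene carbon and the methyl-bearing alkyne carbon, and N8-C5 forms between the propanoyl-bearing nitrogen and the formyl-bearing alkyne carbon. C9-N4 drops to a single bond, and C7-C5 drops to a double bond. The product is a five-membered ring of N8, N4, C9, C7 and C5, in which N8 and N4 carry no formal charge and C9 is a ring methylene between N4 and C7. One level serves throughout, B3LYP-D3(BJ)/def2-SVP, and the energies are electronic; every barrier is taken from the separated molecules; every structure stays as optimised in the gas phase; a solvent model changes the energy alone. This step has a barrier of 6.3 kcal/mol in a conductor-like polarizable continuum model of acetonitrile and one of 5.9 kcal/mol in the SMD (solvation model based on density) continuum model of acetonitrile; that makes a shift of -0.4 kcal/mol. In the class as counted, 207 steps, eight of ten shifts lie from -1.3 kcal/mol to -0.3 kcal/mol, around a median of -0.7 kcal/mol; this step belongs to those counted and lies within that span. As for a further step of this class, take 0.7 kcal/mol off its barrier in the conductor-like model of acetonitrile to estimate the one in the SMD model of acetonitrile; the margin on that is 0.6 kcal/mol (so far does the span reach from its median); that margin is on the change of model alone; the margin of this class is larger than half of its median shift (0.6 kcal/mol against 0.7 kcal/mol): in eight of ten counted steps the barrier shifts the same way, by -1.3 kcal/mol at one end and -0.3 kcal/mol at the other. With this step's own numbers the rule reads 6.3 kcal/mol less 0.7 kcal/mol, or 5.6 kcal/mol, and the calculation in the SMD model of acetonitrile has 5.9 kcal/mol; the gap, 0.3 kcal/mol, lies inside the margin; without the 0.7 kcal/mol of the rule the gap is 0.4 kcal/mol.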